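The forecaster could see the structures, the bonds that change, the level, the medium and the question asked; it could see no number of the calculation. The reaction as drawn is `[N-:2]=[N+:4]=[CH:5][CH2:7][NH2:3]>>[N:2](=[N:4]/[CH:5]=[CH2:7])/[NH2:3]`.

In the reactant, N3 is an amino nitrogen bonded to the saturated carbon C7. C7 is joined to C5, and C5 carries the diazo unit, with N4 in the middle and N2 at its end. As drawn, N2 bears a formal negative charge and N4 a formal positive charge. In the product, the amino group stands on N2, and C5 and C7 make up a vinyl group. N3-N2 forms and N3-C7 breaks, C5-C7 rises to a double bond, and C5-N4 drops to a single bond. The reacting atoms form a ring of five atoms at the transition state: N3, C7, C5, N4 and N2 in turn.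

The forecaster pictured the step as an intramolecular displacement. It reasoned that the lone pair of N3 would reach for N2 and that the electrons of N3-C7 would flow into C5-C7 and onward to N4 and N2. The amino nitrogen was thought to leave well only with assistance, and the forecaster assumed that C5 would supply the push. The forecaster judged N2 a reluctant electrophile because of its formal negative charge. It argued that a cyclic array of five atoms with bonds breaking and forming at nitrogen ends would be an awkward arrangement. The forecaster inferred a figure for the barrier from these two obstacles.

The forecaster reasoned that the product should be markedly more stable than the reactant, so that the transition state should not sit very late. The forecaster argued that both partial bonds should be long at the saddle because N3-C7 was a strong single bond and because N3 and N2 started far apart. The forecaster concluded that the transition state would be central.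

The height of the climb comes first. Unless something else is named, an energy here is an electronic energy at ωB97M-V/def2-TZVP on geometries from B3LYP-D3(BJ)/def2-SVP in the gas phase, and a barrier is counted from the minimum at the reactant end of the path. For this step the calculation gives a barrier of 53.3 kcal/mol in electronic energy above the minimum at the reactant end of the path at ωB97M-V/def2-TZVP//B3LYP-D3(BJ)/def2-SVP in the gas phase. The blind forecast of 45.0 kcal/mol for the barrier in electronic energy above the minimum at the reactant end of the path at ωB97M-V/def2-TZVP//B3LYP-D3(BJ)/def2-SVP in the gas phase came out 8.3 kcal/mol too low.

The geometry of the saddle point is the next matter. The bond being broken has an N3-C7 distance of 1.46 Å at the reactant end of the path and an N3-C7 distance of 1.95 Å at the transition state. The forecast of 2.00 Å for N3-C7 came out 0.05 Å too long, which counts as a hit. The bond being made has an N3-N2 distance of 1.34 Å at the product end of the path and an N3-N2 distance of 1.43 Å at the transition state. The forecast of 1.90 Å for N3-N2 came out 0.47 Å too long.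

Two further quantities now come in: by bond order is meant the Wiberg bond order in the IAO basis, by charge the IAO charge, at B3LYP-D3(BJ)/def2-SVP. The amino nitrogen carries N3 with a charge of -0.55 e at the reactant end of the path and N3 with a charge of -0.25 e at the transition state. The terminal nitrogen of the diazo unit carries N2 with a charge of -0.14 e at the reactant end of the path and N2 with a charge of -0.21 e at the transition state. The carbon at the other end of the breaking bond carries C7 with a charge of -0.12 e at the reactant end of the path and C7 with a charge of -0.19 e at the transition state.

The optimised structure has N3-N2 with a bond order of 1.06 and N3-C7 with a bond order of 0.54. The backbone completes the set with N2-N4 with a bond order of 1.53, C5-C7 with a bond order of 1.29 and C5-N4 with a bond order of 1.46. On the scale from reactant to product, N3-N2 stands at 87% of its change in bond order, and N3-C7 stands at 49% of its change in bond order. Between these two bonds, at the transition state, N3-C7 is less advanced than N3-N2. As to the sequence, along the path N3-N2 changes before N3-C7. Along the path the bonds change in one stage. On average the two forming and breaking bonds stand at 68% of their change in bond order at the transition state. The blind forecast that the transition state would be central does not hold: the saddle point is late.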